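In the reaction `[O:5]=[c:3]1n(c(-c2ccc(cc2)CCCCC)c(C)[nH:9]1)C.[OH2:2]>>n1(C)c(-c2ccc(CCCCC)cc2)c(C)[n:9][c:3]1[OH:5].[OH2:2]`, the substrate carries the carbonyl oxygen O5 on the ring atom C3, and C3 stands between N9, which bears H9, and a second ring nitrogen, which bears a methyl group. N9 is also bonded to a ring carbon with a methyl group of its own, and the neighbouring ring carbon bears a phenyl ring with a pentyl chain. The water brings O2 and H2. The change drawn is a proton shift from a nitrogen to the oxygen of the carbonyl group beside it, with water carrying the proton. O5-H2 and H9-O2 form, N9-H9 and H2-O2 break, and C3-O5 drops to a single bond. In the product, N9 carries no hydrogen, O5 bears the former H2, and the water holds the former H9 on O2.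

The two bonds that break appear in the calculation with an N9-H9 length of 1.01 Å at the reactant end and H2-O2 measuring 0.98 Å at the path's start. What do the four bonds to H2 and H9 look like at the transition state, and which of the two new bonds is the shorter there? O5-H2 at the saddle, 1.19 Å, is shorter than H9-O2, 1.25 Å. The two bonds that break show N9-H9 of length 1.26 Å at the transition state and H2-O2 measuring 1.25 Å at the saddle point. For comparison, the new bonds appear with O5-H2 measuring 0.99 Å at the path's product end and H9-O2 measuring 0.98 Å at the product end.

Lengths alone leave open how much bonding each moving hydrogen has to its two neighbours, and what has become of the carbonyl bond. Wiberg bond orders come from GFN2-xTB. For H2, the calculation yields a bond order of 0.44 for O5-H2 in the transition state and a bond order of 0.40 for H2-O2. For H9, the corresponding pair is a bond order of 0.45 for N9-H9 and a bond order of 0.43 for H9-O2. The carbonyl group shows a bond order of 1.27 for C3-O5.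

How high is the barrier, and where does the step finish in energy? The energies and structures rest on OrbMol v2 (a neural network potential). The potential was trained to match ωB97M-V/def2-TZVPD. Each electronic energy carries a correction from a small network trained on related steps at the potential's target DFT level. Gas-phase electronic energy is meant, counted from the two partners' complex. For the step as drawn, the climb comes out as a 19.8 kcal/mol barrier. The balance of the step is an energy change of 7.8 kcal/mol, from the first minimum to the last, with the products together as one complex. The start is one located arrangement of the partners, in one conformer, which need not be the lowest. The electronic energies include no zero-point energy, and a hydrogen moves in this step.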